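`CO[C:5]1=[C:1](C)[C@H:9]2[C:10](=O)[O:7][C@:6]1(C(F)(F)F)[CH:4]=[CH:8]2`

What does the group on C6 do in `CO[C:5]1=[C:1](C)[C@H:9]2[C:10](=O)[O:7][C@:6]1(C(F)(F)F)[CH:4]=[CH:8]2`, with trifluoromethyl there, and in `CO[C:5]1=[C:1](C)[C@@H:9]2[CH:8]=[CH:4][C@@:6]1(C)[O:7][C:10]2=O`, with methyl there, when each loses carbon dioxide?

Two bonds have to break, C9-C10 and C6-O7, and none forms as drawn. C10 and O7, with the second oxygen on C10, leave as carbon dioxide, and O7-C10 rises to a double bond. The carbons that stay behind, C1, C5, C6, C4, C8 and C9, make up the benzene ring of `CO[c:5]1[c:1](C)[cH:9][cH:8][cH:4][c:6]1C(F)(F)F` in the trifluoromethyl member and of `CO[c:5]1[c:6](C)[cH:4][cH:8][cH:9][c:1]1C` in the methyl member. The methoxy group on C5 and the methyl group on C1 are the same in both molecules. The one difference is the group on C6. That group sits directly on an atom that loses a bond, and C9 stands three bonds from C6 along either arm of the ring.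

Several things are open. How high is the barrier in each member? At the transition state, how far has C6-O7 come against C9-C10, what charge sits on C6 and on O7, how evenly do the two bonds change, and where does the step end?

What follows is electronic energy at ωB97M-V/def2-TZVP on geometries from B3LYP-D3(BJ)/def2-SVP in the gas phase wherever nothing else is named, with each barrier counted from the reactant at its lowest located minimum. Set side by side in the calculation, from the trifluoromethyl member to the methyl member the barrier in electronic energy above the reactant at its lowest located minimum at ωB97M-V/def2-TZVP//B3LYP-D3(BJ)/def2-SVP in the gas phase goes down by 4.2 kcal/mol, from 20.8 kcal/mol to 16.6 kcal/mol.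

Now the transition state of each member. Bond orders are Wiberg bond orders in the IAO basis and charges are IAO charges, at B3LYP-D3(BJ)/def2-SVP. The transition state is early in both members. The group stands on C6. The bond to ask about is C6-O7, set against C9-C10. At the transition state of the trifluoromethyl member, C6-O7 is further along than C9-C10, and C6-O7 is further along than C9-C10 at the transition state of the methyl member. Across the pair, the two members are about the same in the mean share of their change in bond order that the two breaking bonds have made, the charge on C9 and the charge on C10, all at the transition state.

The two ends of C6-O7 come next. At C6 itself, the atom that carries the group, the charge on C6 at the transition state of the methyl member, 0.19 e, is more positive than that at the transition state of the trifluoromethyl member, 0.11 e. At the other end of that bond, the charge on O7 at the transition state of the methyl member, -0.43 e, is more negative than that at the transition state of the trifluoromethyl member, -0.40 e.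

How evenly do the two breaking bonds change? In the optimised structures, the synchronicity at the transition state of the methyl member, 0.61, is smaller than that at the transition state of the trifluoromethyl member, 0.69.

Where does the step end? With carbon dioxide gone and the benzene ring in place, the reaction energy in electronic energy between the separate, relaxed molecules of the two sides at ωB97M-V/def2-TZVP//B3LYP-D3(BJ)/def2-SVP in the gas phase for the methyl member, -41.2 kcal/mol, is higher than that for the trifluoromethyl member, -45.5 kcal/mol.

What do the barriers look like with the method that made the geometries? There, the barrier in electronic energy above the reactant at its lowest located minimum at B3LYP-D3(BJ)/def2-SVP in the gas phase for the methyl member, 11.9 kcal/mol, is lower than that for the trifluoromethyl member, 15.4 kcal/mol.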